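`COC(=O)[C:4]1=[C:1](C(=O)N(C)C)[N:10](C)[C:2](=[O:3])[C:9]1=[O:6]`

An ester group on C4, a dimethylamide group on C1 and a methyl group on N10 stand beside the reacting atoms of `COC(=O)[C:4]1=[C:1](C(=O)N(C)C)[N:10](C)[C:2](=[O:3])[C:9]1=[O:6]>>COC(=O)[C:4](/[C:1](C(=O)N(C)C)=[N:10]/C)=[C:9]=[O:6].[C-:2]#[O+:3]`. The step drawn here, read from left to right, is a loss of carbon monoxide from a pyrrole-2,3-dione to an imidoylketene.

The reactant `COC(=O)[C:4]1=[C:1](C(=O)N(C)C)[N:10](C)[C:2](=[O:3])[C:9]1=[O:6]` is a five-membered ring of one nitrogen and four carbons. In it, C2 carries O3 as a carbonyl oxygen and is bonded to N10, a ring amide as drawn. C9 carries O6 as a ketone oxygen, and the two carbonyl carbons C2 and C9 are directly bonded. C4 and C1 share the one carbon-carbon double bond of the ring. N10 has three neighbours, C1, C2 and its methyl carbon, and bears no formal charge.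

Two bonds break, N10-C2 and C2-C9, and both belong to C2. No pair of atoms that stands apart in the reactant is bonded on the product side. C2 leaves the ring with O3 as its one remaining partner, and the ring is open. That pair is the product `[C-:2]#[O+:3]`, carbon monoxide, with a formal negative charge on C2 and a formal positive charge on O3; C2-O3 rises to a triple bond. The other product, `C/[N:10]=[C:1](\C(=O)N(C)C)[C:4](=[C:9]=[O:6])C(=O)OC`, is an open chain. N10-C1 rises to a double bond, which leaves N10 with two neighbours, C1 and its methyl carbon. C9-C4 rises to a double bond, and C9 has two neighbours, C4 and O6. C4-C1 drops to a single bond, and that bond links the imine unit of C1 and N10 to the ketene unit of C4, C9 and O6.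

By reaction energy is meant the difference between the separate, relaxed molecules of the two sides; electronic energies in the gas phase are used throughout; the two levels differ in how the energy is computed, not in the structures: the geometries are those of B3LYP-D3(BJ)/def2-SVP. From B3LYP-D3(BJ)/def2-SVP to B3LYP-D3(BJ)/def2-TZVP this step's reaction energy goes from 39.3 kcal/mol to 30.0 kcal/mol; that is a shift of -9.3 kcal/mol. Within the class, over 226 counted steps, the same change of level shifts the reaction energy by -9.1 kcal/mol in the median, by -9.6 kcal/mol to -8.5 kcal/mol in eight of ten; among those counted, this step lies inside that span. For a further step of this class, the estimate of the reaction energy at B3LYP-D3(BJ)/def2-TZVP is the value at B3LYP-D3(BJ)/def2-SVP less 9.1 kcal/mol, give or take 0.6 kcal/mol, that span's farthest reach from its median; what the margin covers is the shift's spread among the counted steps, not the error of either level. On this step: 39.3 kcal/mol less 9.1 kcal/mol gives 30.2 kcal/mol; at B3LYP-D3(BJ)/def2-TZVP the calculation gives 30.0 kcal/mol, 0.2 kcal/mol away, inside the margin.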